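Notes to self, starting from the drawing. In `C[C:6]#[CH:7]` the triple bond joins C6, which carries the methyl group and no hydrogen, to C7, which carries one hydrogen and no carbon group besides C6. In `c1cncc([S:8][OH:3])c1` S8 sits on the pyridine ring and on O3, and O3 holds H3. The pyridine ring stays out on sulfur, away from the reacting atoms. S8 and H3 have to end up on the two carbons of the triple bond, one on each, and O3 stays on S8 as the oxygen of a sulfoxide.

The fork is which carbon gets which atom. On the sulfur at more substituted carbon path, `C[C:6]#[CH:7].c1cncc([S:8][OH:3])c1>>C[C:6](=[CH2:7])[S@@:8](c1cccnc1)=[O:3]`, C6-S8 forms, C7-H3 forms and O3-H3 breaks. The product is `C=C(C)[S@](=O)c1cccnc1`, with sulfur and methyl on one carbon and a methylene end on the other. On the sulfur at less substituted carbon path, `C[C:6]#[CH:7].c1cncc([S:8][OH:3])c1>>C/[CH:6]=[CH:7]/[S@@:8](c1cccnc1)=[O:3]`, C7-S8 forms, C6-H3 forms and O3-H3 breaks. That product is `C/[CH:6]=[CH:7]/[S@:8](=[O:3])c1cccnc1`, with sulfur and methyl on different carbons, drawn trans across the double bond. Both paths start from the same two molecules, and on both the triple bond between C6 and C7 drops to a double bond and the single bond between O3 and S8 rises to a double bond.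

The bond orders are of Wiberg's kind, in the IAO basis and the charges are IAO charges, at B3LYP-D3(BJ)/def2-SVP. Open questions: how far has each new bond come at each transition state, how high is each barrier, and what differs between the two transition states?

Take the path with S8 going to C6. C7-H3 has made 43% of its change in bond order at the transition state of the sulfur at more substituted carbon path, and C6-S8 has made 38% of its change in bond order. Comparing the bonds directly, at the transition state of the sulfur at more substituted carbon path, C7-H3 and C6-S8 are about equally far along. For H3, moving between its two partners, at the transition state of the sulfur at more substituted carbon path, O3-H3 and C7-H3 are about equally far along.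

Now the path with S8 going to C7. C6-H3 has made 41% of its change in bond order at the transition state of the sulfur at less substituted carbon path, and C7-S8 has made 43% of its change in bond order. For H3 here, at the transition state of the sulfur at less substituted carbon path, O3-H3 and C6-H3 are about equally far along. Placing the saddle points on their paths, the transition state is central in both paths.

Next, the heights. Energies are given in electronic energy at ωB97M-V/def2-TZVP//B3LYP-D3(BJ)/def2-SVP in the gas phase and a barrier is counted from the separated molecules, unless something else is named. Going across the fork, from the sulfur at less substituted carbon path to the sulfur at more substituted carbon path the barrier in electronic energy above the separated molecules at ωB97M-V/def2-TZVP//B3LYP-D3(BJ)/def2-SVP in the gas phase goes down by 4.6 kcal/mol, from 17.6 kcal/mol to 13.0 kcal/mol. The sulfur at more substituted carbon path is favoured over the sulfur at less substituted carbon path, of the paths computed. On the product side, the reaction energy in electronic energy between the separate, relaxed molecules of the two sides at ωB97M-V/def2-TZVP//B3LYP-D3(BJ)/def2-SVP in the gas phase on the sulfur at more substituted carbon path, -29.2 kcal/mol, is lower than that on the sulfur at less substituted carbon path, -28.0 kcal/mol.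

What sets the two transition states apart? For the oxygen and the moving hydrogen, the two paths are about the same in the share of its change in bond order that O3-H3 has made, the charge on O3 and the charge on H3, all at the transition state. The carbons are the next place to look. The path with S8 going to C6 shows a charge of 0.02 e on C6 at the transition state of the sulfur at more substituted carbon path, beside a charge of -0.35 e on C7. The path with S8 going to C7 shows a charge of -0.21 e on C7 at the transition state of the sulfur at less substituted carbon path, beside a charge of -0.15 e on C6. At sulfur itself, the charge on S8 at the transition state of the sulfur at less substituted carbon path, 0.66 e, is more positive than that at the transition state of the sulfur at more substituted carbon path, 0.63 e.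

One more look at the barriers, for comparison with the gap above: the barrier in electronic energy above the separated molecules at B3LYP-D3(BJ)/def2-SVP in the gas phase on the sulfur at less substituted carbon path, 12.3 kcal/mol, is higher than that on the sulfur at more substituted carbon path, 7.0 kcal/mol.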